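`Cc1c(ccc2c1oc(=O)c(NC(=O)c1ccc(c(c1)CC=C(C)C)O)c2)[O:4][C@@H:3]1[CH2:6][C@H:2]([OH:5])[CH2:1][CH2:8][O:7]1`

The groups beside the moving ring are an aryl ether oxygen, O4 on C3, and a hydroxyl oxygen, O5 on C2, in `Cc1c(ccc2c1oc(=O)c(NC(=O)c1ccc(c(c1)CC=C(C)C)O)c2)[O:4][C@@H:3]1[CH2:6][C@H:2]([OH:5])[CH2:1][CH2:8][O:7]1`. O4 ties C3 to the benzene half of a coumarin, and the aromatic carbon next to that link bears a methyl group. C3 also carries the ring oxygen O7, which makes it an acetal carbon with O4 and O7 both attached. Across the coumarin, on its lactone half, an amide leads out to a phenol with a prenyl side chain, and this whole arm lies away from the moving atoms. The ring itself runs C3-C6-C2-C1-C8-O7 and returns to C3, with methylene groups at C6, C1 and C8. What happens here is a tetrahydropyran ring moving out of its chair. The drawing leaves several matters open. Do O4 and O5 start axial or equatorial? Which shape does the ring reach at the end of the step? Does the ring keep its pucker at the top? What does the climb cost, and where does the step end? The origin of both geometries and energies is OrbMol v2, which is a neural network potential. O4 on C3 is equatorial and O5 on C2 is equatorial in the starting chair. The two minima are a chair and a twist-boat. The potential stands in for ωB97M-V in def2-TZVPD. The ring's puckering amplitude reads 0.55 Å at the top, against 0.57 Å in the chair and 0.73 Å in the twist-boat. Values are gas-phase electronic energy, counted from the first minimum, except where stated. The ring makes a climb of 7.1 kcal/mol in electronic energy to the saddle point and carries 7.3 kcal/mol as the free energy of activation at 298 K (Grimme's treatment of low modes). The barrier rests on one starting conformer. The step ends 2.7 kcal/mol above its start in electronic energy. In free energy at 298 K the end lies at 2.9 kcal/mol against the start. The twist-boat faces a barrier of 4.4 kcal/mol in electronic energy for the way back. The step ends short of the other chair, which was not computed.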